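The starting ether `CC(C)C/[CH:5]=[CH:7]/[O:8][CH2:2][CH:6]=[CH2:3]` carries one substituent on its reacting atoms, an isobutyl group on C5. C5 is joined by its double bond to C7, and C7 bears the ether oxygen O8. O8 leads on to the allyl unit, in which C2 is the methylene bound to oxygen, C6 the central carbon and C3 the terminal methylene. These three carbons bear hydrogens and no further group. The six atoms form a chain from C5 through C7, O8, C2 and C6 to C3, so a bond between the two ends closes a ring of six atoms.

The whole change is written `CC(C)C/[CH:5]=[CH:7]/[O:8][CH2:2][CH:6]=[CH2:3]>>CC(C)C[C@@H:5]([CH2:3][CH:6]=[CH2:2])[CH:7]=[O:8]`. C5-C3 forms. O8-C2 breaks. C7-O8 rises to a double bond, C2-C6 rises to a double bond, C5-C7 drops to a single bond and C6-C3 drops to a single bond. The product is the aldehyde `C=CC[C@@H](C=O)CC(C)C`. Both paths make and break the same bonds between the same start and the same end, and they go by the shape of the ring of reacting atoms at the transition state: one is the chair path, the other the boat path.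

The forecaster reasoned that the ring shape alone would separate the two paths. One would expect the two three-atom fragments to sit staggered in the chair, with the partial bonds well aligned. In the boat they should lie roughly eclipsed, with the hydrogens on C6 and C7 pointing toward each other. The forecaster reasoned that this eclipsing would cost the boat energy that the chair would be spared. The forecaster judged that the isobutyl group on C5 would change little, and that C2 and C3 would add no bias. The forecaster expected that the chair path would have the lower barrier, and that the margin would be a clear one.

Energies are given in electronic energy at ωB97M-V/def2-TZVP//B3LYP-D3(BJ)/def2-SVP in the gas phase, unless something else is named, and a barrier is counted from the reactant at its lowest located minimum. On the order of the two paths, the blind forecast that the chair path would have the lower barrier holds: the barrier in electronic energy above the reactant at its lowest located minimum at ωB97M-V/def2-TZVP//B3LYP-D3(BJ)/def2-SVP in the gas phase on the boat path, 37.3 kcal/mol, is higher than that on the chair path, 32.1 kcal/mol. The blind forecast of 6.0 kcal/mol for the gap by which the chair path would lie below the other, both barriers taken in electronic energy above the reactant at its lowest located minimum at ωB97M-V/def2-TZVP//B3LYP-D3(BJ)/def2-SVP in the gas phase, came out 0.8 kcal/mol too large, which counts as a hit. In the calculation, the chair path is favoured over the boat path, of the paths computed, and the barrier in electronic energy above the reactant at its lowest located minimum at ωB97M-V/def2-TZVP//B3LYP-D3(BJ)/def2-SVP in the gas phase of the boat path lies 5.2 kcal/mol above that of the chair path. A second pair of barriers comes with the optimised structures themselves: the barrier in electronic energy above the reactant at its lowest located minimum at B3LYP-D3(BJ)/def2-SVP in the gas phase on the boat path, 31.2 kcal/mol, is higher than that on the chair path, 27.3 kcal/mol. Beyond both transition states lies the one aldehyde, and the reaction energy in electronic energy between the separate, relaxed molecules of the two sides at ωB97M-V/def2-TZVP//B3LYP-D3(BJ)/def2-SVP in the gas phase on the chair path, -16.3 kcal/mol, and that on the boat path, -16.3 kcal/mol, are about the same.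

The next place to look is the geometry of the two transition states. The lengths in question are those of C5-C3 and O8-C2. For the question of how far they have come, by bond order is meant the Wiberg bond order in the IAO basis, at B3LYP-D3(BJ)/def2-SVP. The chair path reaches its transition state with 2.35 Å for C5-C3 and 1.92 Å for O8-C2 at the chair transition state. O8-C2 is further along than C5-C3 at the chair transition state. The boat path reaches its transition state with 2.43 Å for C5-C3 and 1.98 Å for O8-C2 at the boat transition state. At the boat transition state, C5-C3 is less advanced than O8-C2.

Where along the path do the two structures stand? The transition state is central in both paths. Counted over the bonds that form and break, the mean share of their change in bond order that the two forming and breaking bonds have made at the chair transition state, 42%, and that at the boat transition state, 44%, are about the same. The measure of synchronicity comes next: the synchronicity at the boat transition state, 0.64, is smaller than that at the chair transition state, 0.74.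

Does the C5-C3 distance at the transition state go along with the barrier in this pair?

In this pair the lower barrier in electronic energy above the reactant at its lowest located minimum at ωB97M-V/def2-TZVP//B3LYP-D3(BJ)/def2-SVP in the gas phase goes with the shorter C5-C3 distance at the transition state.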